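`CCOC(C)(C)[CH:6]=[O+:3][BH3-:8]`

The bond to be made is H8-C6 and the bond to be broken is B8-H8, in the reaction drawn as `CCOC(C)(C)[CH:6]=[O+:3][BH3-:8]>>CCOC(C)(C)[CH2:6][O:3][BH2:8]`. As drawn, from left to right, this step is a hydride shift from boron to carbon in the Lewis adduct of a borane and a carbonyl compound.

In the reactant, `[BH3-:8][O+:3]=[CH:6]C(C)(C)OCC`, the oxygen atom O3 is bonded to two atoms, C6 and B8. C6-O3 is drawn as a double bond, and B8-O3 as a single bond. The formal positive charge stands on O3 and the formal negative charge on B8. B8 carries three hydrogens, H8 and two unnamed ones, so it has four neighbours once O3 is counted. C6 has three neighbours: O3, one unnamed hydrogen and a carbon that bears no hydrogen. That carbon carries two methyl groups and an ethoxy group, and its fourth bond goes to C6. The ethoxy oxygen therefore stands two bonds away from C6 and three bonds away from O3. As drawn, the reactant holds no ring.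

The product, `[BH2:8][O:3][CH2:6]C(C)(C)OCC`, is again a single molecule with no ring, and it carries no formal charges. The former H8 now stands on C6, which has four neighbours: the former H8, the unnamed hydrogen, O3 and the carbon with the methyl and ethoxy groups. C6-O3 drops to a single bond. B8 has three neighbours, O3 and its two unnamed hydrogens, and B8-O3 is drawn as a single bond here as well.

B8 and C6 are both bonded to O3 in the reactant, so H8 passes between two atoms that share one neighbour. One molecule enters the step and one leaves it, and no atom is gained or lost. The two methyl groups, the ethoxy group and the bond that links C6 to their carbon are drawn alike on both sides. The change in the drawing is confined to H8, B8, O3 and C6.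

Energies are electronic, at B3LYP-D3(BJ)/def2-SVP in the gas phase, counted from the minimum at the reactant end of the path; how far a bond has come means the share made of its change in Wiberg bond order between the path's two ends. 14.9 kcal/mol is the barrier, -37.7 kcal/mol the reaction energy. The saddle point has H8-C6 at 2.06 Å (bond order 0.07) and B8-H8 at 1.25 Å (bond order 0.85). There the two forming and breaking bonds have come 8% of their way on the mean; in its class, 238 steps computed alike, the median is 9% and eight of ten lie between 5% and 13%: this step lies inside that span. Up to a reaction energy of -37.7 kcal/mol, their median, these steps make up the more downhill half, with saddle points at a median of 11%; the other half at 8%: 3 points apart, the more downhill half the further along, but step by step the tie is weak (a correlation of -0.25 between reaction energy and progress; short of -0.50): in this class the two halves do not part clearly; this step is of the more downhill half. From class to class: of the 167 classes computed alike, the third whose median reaction energies are the most downhill (-107.9 kcal/mol to -35.0 kcal/mol) has its classes' saddle points at a median of 26%, the middle third 39%, the third at the uphill end (-7.8 kcal/mol to +38.4 kcal/mol) 51%; this step's class, at -37.7 kcal/mol, is of the first third; for related steps textbooks know this direction, the more downhill the earlier the saddle point, as the Hammond postulate; inside this step's own class, as said, the halves do not show it. In this step's class the bonds have come within 4 points of the class's median in eight of ten or more of the steps: so much to allow for on a next step of the class.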